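Here is the step you asked about, `[O-]/[N+](=C\c1cn(-c2cc[c:2]([I:3])cc2)nn1)c1ccccc1.[Cu:1]<-1(<-[n]2c(cccc2)-c2cccc[n]12)[N:4]1C(CCC1)=O>>[Cu:1]<-1(<-[n]2c(-c3cccc[n]31)cccc2)([I:3])([c:2]1ccc(cc1)-n1nnc(c1)/C=[N+](\[O-])c1ccccc1)[N:4]1CCCC1=O`, and your one line was this: how tall is the climb for the copper? Start at the far end of the aryl partner, at a phenyl ring on the nitrogen of a nitrone, whose oxygen carries the negative charge. The nitrone carbon holds a five-membered triazole ring, a triazole nitrogen holds a benzene ring, and at the para position of that ring sits C2 with I3 on it. Walk on from I3 and you reach the metal. In the starting complex Cu1 carries bipyridine and a deprotonated pyrrolidinone. The atoms on the metal are the bipyridine nitrogens and N4, the ring nitrogen next to the carbonyl. What happens here is the cleavage of an aryl-halogen bond at a neutral copper complex, an oxidative addition. As the drawing has it, Cu1-C2 and Cu1-I3 form while C2-I3 breaks. The energies and geometries were computed with OrbMol v2, a neural network potential. At the start the two molecules form one complex. At the start the aryl halide lies beside the complex and is not bound to Cu1, so the barrier holds its whole approach.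

The forecaster saw the structures, the type of step, the method and a remark on the start, but no number. The forecaster read the metal as electron-rich, with N4 a strong anionic donor and the bipyridine nitrogens adding to it, which favoured pushing charge into the carbon-iodine antibonding orbital. Copper parted reluctantly with its filled metal electrons, though, and the step had to reach a formally oxidised centre, which kept the barrier substantial in the forecaster's view. The para triazole with its nitrone withdrew electron density and was taken to ease the charge building on C2 a little, and the weak C2-I3 bond helped too. Against that, the forecaster reasoned that the loosely bound pair had to give up part of its attraction, and that the bipyridine and the amidate had to bend away to admit the arene. The end was pictured as a crowded centre whose new bonds to copper did not fully repay the broken bond and the lost stability of the starting metal, which put it uphill. From that uphill step the forecaster judged the saddle point fairly late, with a three-centred arrangement, the bond from copper to C2 all but formed and C2-I3 stretched well past its usual length.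

Here is what the calculation found. OrbMol v2 aims to copy ωB97M-V/def2-TZVPD; a small network trained at this level on like steps corrected its electronic energies. All three points were computed with paired spins, as a singlet. The measure is gas-phase electronic energy, from the starting form. The climb you asked about is a 33.9 kcal/mol barrier. The start is one located arrangement of the partners, in one conformer, which need not be the lowest. For the barrier the forecast stood at 27.0 kcal/mol, 6.9 kcal/mol too low. The end lies 27.8 kcal/mol above the start. The forecast of 12.0 kcal/mol for end minus start lay 15.8 kcal/mol too low. Over the end stands a return barrier of 6.1 kcal/mol.

Now look at the atoms themselves. C2-I3 is 2.41 Å at the top of the barrier, against 2.09 Å in the starting form and 3.29 Å in the final form. The forecast of 2.45 Å for C2-I3 at the transition state turned out 0.04 Å too long. Cu1-C2 is 2.05 Å at the top of the barrier and 1.90 Å in the final form. On Cu1-C2 at the transition state the forecaster named 1.98 Å, which is 0.07 Å too short. At the top of the barrier Cu1-I3 is 2.54 Å, in the final form 2.55 Å. Around the metal, the angle C2-Cu1-I3 runs from 62° at the top of the barrier to 94° in the final form, and the angle N4-Cu1-C2 moves from 100° at the top of the barrier to 81° in the final form. Cu1-N4 is 1.97 Å at the top of the barrier and 1.90 Å in the final form.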